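`O=[S:8]1(=O)[CH2:4][CH:7]=[CH:5][C@@H:3]1Br>>O=[S:8]=O.Br/[CH:3]=[CH:5]/[CH:7]=[CH2:4]`

`O=[S:8]1(=O)[CH2:4][CH:7]=[CH:5][C@H:3]1c1ccc(Br)cc1>>O=[S:8]=O.Brc1ccc(/[CH:3]=[CH:5]/[CH:7]=[CH2:4])cc1`

Each of the two reactions drawn here, read from left to right, is a cheletropic loss of sulfur dioxide from a 3-sulfolene to a diene.

The bromo member and the 4-bromophenyl member share the same reacting core. Each reactant is a five-membered cyclic sulfone with one carbon-carbon double bond in its ring. Around that ring the atoms run S8, C4, C7, C5, C3 and back to S8; S8 carries two oxygen atoms, C4 is a methylene carbon, and C7 and C5 are the two alkene carbons. In both reactions C4-S8 breaks and C3-S8 breaks, so S8 leaves the ring with its two oxygen atoms. No bond forms between atoms that are apart in the reactant. Within the carbon chain, C7-C5 drops to a single bond. C4-C7 rises to a double bond, and C5-C3 rises to a double bond. The one group that differs sits on C3, an atom that loses its bond to S8: the bromo member has a bromine atom there, and the 4-bromophenyl member has a benzene ring joined through one ring carbon, with bromine on the para carbon. The products are sulfur dioxide and an open-chain diene whose four carbons run C3, C5, C7, C4, with the varied group on C3 and a methylene end at C4.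

The numbers compared are electronic energies in the gas phase; one set of geometries, from B3LYP-D3(BJ)/def2-SVP, serves both levels; no lower barrier is named where the two lie within 1.0 kcal/mol; both members' barriers are counted from the reactant at its lowest located minimum. At B3LYP-D3(BJ)/def2-SVP the barrier is 18.0 kcal/mol for the bromo member and 15.7 kcal/mol for the 4-bromophenyl member; between the two lies a gap of 2.3 kcal/mol, the 4-bromophenyl member being the lower. At B3LYP-D3(BJ)/def2-TZVP one finds a barrier of 22.8 kcal/mol for the bromo member and of 19.6 kcal/mol for the 4-bromophenyl member; between the two lies a gap of 3.2 kcal/mol, the 4-bromophenyl member being the lower. From B3LYP-D3(BJ)/def2-SVP to B3LYP-D3(BJ)/def2-TZVP the bromo member's barrier moves by +4.8 kcal/mol and the 4-bromophenyl member's by +3.9 kcal/mol; the gap, the 4-bromophenyl member's barrier less the bromo member's, goes from -2.3 kcal/mol to -3.2 kcal/mol: a move of 0.9 kcal/mol. Among 397 counted pairs that 293 reactions of the class form, the same change of level moves a barrier by 5.1 kcal/mol in the median and a pair's gap by 0.5 kcal/mol, sizes without sign; eight of ten gaps move by 1.2 kcal/mol or less; 225 of the pairs have a gap that is called at B3LYP-D3(BJ)/def2-SVP: at B3LYP-D3(BJ)/def2-TZVP the order is kept in 183 of these, turned round in none and too close to call in 42; this pair is one of those counted. If a further pair of this class is in question, the gap at B3LYP-D3(BJ)/def2-SVP carries over to B3LYP-D3(BJ)/def2-TZVP as it is, within 1.2 kcal/mol in eight cases of ten; against a gap's 0.5 kcal/mol, a barrier's own median move is 5.1 kcal/mol: twice as much or more; these numbers leave aside how near either level comes to the truth. This pair's own move of the gap, 0.9 kcal/mol, lies within the 1.2 kcal/mol that covers eight cases of ten; and the order stands: the lower barrier is the 4-bromophenyl member's at B3LYP-D3(BJ)/def2-SVP and at B3LYP-D3(BJ)/def2-TZVP.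

How often such an estimate holds was counted on some computed cases of the class; for further cases it may hold less often.

The barriers are better taken from ωB97M-V/def2-TZVP, which on the same geometries gives 31.4 kcal/mol for the bromo member and 29.4 kcal/mol for the 4-bromophenyl member.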